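`CS[c:2]1o[cH:5][cH:3][cH:6]1.CO/[CH:4]=[CH:7]/C#N`

Let us walk through this one together, starting with the bonds. Two new bonds are needed: C2-C7 forms and C5-C4 forms. You can see them in the labelled reaction `CS[c:2]1o[cH:5][cH:3][cH:6]1.CO/[CH:4]=[CH:7]/C#N>>CO[C@H:4]1[C@H:5]2O[C@:2](SC)([CH:6]=[CH:3]2)[C@@H:7]1C#N`. The five-membered ring of `CS[c:2]1[cH:6][cH:3][cH:5]o1` carries a methylthio group on C2, and C5 is the ring carbon on the other side of the ring oxygen. The alkene `CO/[CH:4]=[CH:7]/C#N` has its methoxy group on C4 and its cyano group on C7. What else changes in the drawing? C2-C6 drops to a single bond, C3-C5 drops to a single bond, and C7-C4 drops to a single bond. In between, C6-C3 rises to a double bond. The product is `CO[C@H:4]1[C@@H:5]2[CH:3]=[CH:6][C@@:2](SC)(O2)[C@@H:7]1C#N`, in which the oxygen bridges C2 and C5.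

What does the saddle point look like? The reacting atoms C2, C6, C3, C5, C4 and C7 form a ring of six atoms there, and the arrangement is endo.

Now you need a convention for the energies, and here it is: barriers are counted from the separated molecules; unless something else is named they are given in electronic energy, in the gas phase, at B3LYP-D3(BJ)/def2-SVP. That is also the level at which the saddle point and the minima on both sides were optimised; every other level you will meet is a single point on those geometries. How high is the climb at the geometry's own level? The calculation finds a 21.6 kcal/mol barrier in electronic energy above the separated molecules at B3LYP-D3(BJ)/def2-SVP in the gas phase. And what does the product side give back? You get a reaction energy in electronic energy between the separate, relaxed molecules of the two sides at B3LYP-D3(BJ)/def2-SVP in the gas phase that comes to -3.2 kcal/mol.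

Here is the question for today: what number do you read for this same step when the level is changed?

Take the levels one by one. Computed on the same geometries, the step has a 23.4 kcal/mol barrier in electronic energy above the separated molecules at M06-2X/6-311+G(d,p)//B3LYP-D3(BJ)/def2-SVP in the gas phase. As for the shift, in electronic energy in the gas phase, the change from B3LYP-D3(BJ)/def2-SVP to M06-2X/6-311+G(d,p)//B3LYP-D3(BJ)/def2-SVP raises the barrier, counted from the separated molecules, by 1.7 kcal/mol. Alongside it stands a reaction energy in electronic energy between the separate, relaxed molecules of the two sides at M06-2X/6-311+G(d,p)//B3LYP-D3(BJ)/def2-SVP in the gas phase that comes to -8.5 kcal/mol.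

Keep that basis set and change the functional. On the same geometries, the step now has a 25.3 kcal/mol barrier in electronic energy above the separated molecules at ωB97X-D/6-311+G(d,p)//B3LYP-D3(BJ)/def2-SVP in the gas phase. Against the geometry's own level, in electronic energy in the gas phase, the change from B3LYP-D3(BJ)/def2-SVP to ωB97X-D/6-311+G(d,p)//B3LYP-D3(BJ)/def2-SVP raises the barrier, counted from the separated molecules, by 3.7 kcal/mol. The two sides are separated by a reaction energy in electronic energy between the separate, relaxed molecules of the two sides at ωB97X-D/6-311+G(d,p)//B3LYP-D3(BJ)/def2-SVP in the gas phase that comes to -8.2 kcal/mol.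

One level is left. What does it say of the product side? It comes with a reaction energy in electronic energy between the separate, relaxed molecules of the two sides at ωB97M-V/def2-TZVP//B3LYP-D3(BJ)/def2-SVP in the gas phase that comes to -9.5 kcal/mol. For the climb you have a 25.7 kcal/mol barrier in electronic energy above the separated molecules at ωB97M-V/def2-TZVP//B3LYP-D3(BJ)/def2-SVP in the gas phase. And the shift? In electronic energy in the gas phase, the change from B3LYP-D3(BJ)/def2-SVP to ωB97M-V/def2-TZVP//B3LYP-D3(BJ)/def2-SVP raises the barrier, counted from the separated molecules, by 4.1 kcal/mol.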